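`[Cl:8][C:2][Cl:3].C1CC1[SiH3:5]`

Two chlorine atoms, Cl8 and Cl3, sit on C2, and C2 carries nothing else in the left-hand structure: two neighbours, no hydrogen. The second molecule is built on a three-membered ring of carbon atoms. That ring is attached to Si5, which also carries H5 and two further hydrogens. The reaction as drawn is `[Cl:8][C:2][Cl:3].C1CC1[SiH3:5]>>C1CC1[SiH2:5][CH:2]([Cl:8])[Cl:3]`. The step drawn here, read from left to right, is an insertion of a singlet carbene into the Si-H bond of a hydrosilane.

Reading the two sides against each other, C2 ends with four neighbours: Cl8, Cl3, Si5 and the former H5. The chlorine atoms Cl8 and Cl3 stay on C2 in the drawn product. Si5 keeps the ring and two hydrogens, and it exchanges H5 for C2. The C2-Si5 bond forms, the C2-H5 bond forms, and Si5-H5 breaks, so H5 moves from Si5 to C2. The ring is drawn alike on both sides, and so are the two hydrogens that stay on Si5.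

Two matters stay open in the drawing: where along the way the transition state stands, and how high it is. To follow the atoms there, two conventions are needed. For all that comes, the setting, unless another is named: electronic energy, B3LYP-D3(BJ)/def2-SVP, the gas phase, with a barrier measured from the complex of the two partners. By bond order is meant the Wiberg bond order in the IAO basis, by charge the IAO charge.

Take C2 with its distances to Si5 and the former H5, and read Si5-H5 beside them. Once 26% of the stretch of the path in which the bonds change lies behind, the electronic energy at B3LYP-D3(BJ)/def2-SVP in the gas phase has come to 1.9 kcal/mol above the complex of the two partners; C2-Si5 measures 2.57 Å (bond order 0.18), C2-H5 measures 2.23 Å (0.09), Si5-H5 measures 1.51 Å (0.84).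

Where does the transition state lie? 54% of the stretch of the path in which the bonds change lies before the transition state.

How far have the bond changes come there? Judged by how far the bond changes have come at the transition state, 29% on average (under 40% early, over 60% late), the transition state is early; the per cent of the stretch says where it lies on the way, which is another measure. At H5, the bonds to look at are Si5-H5 and C2-H5. Si5-H5 and C2-H5 are about equally far along at the transition state.

How high does the transition state stand? The climb comes out as a barrier of 3.0 kcal/mol at B3LYP-D3(BJ)/def2-SVP in the gas phase, in electronic energy, above the complex of the two partners. Beside it stands a barrier of 4.3 kcal/mol at ωB97M-V/def2-TZVP//B3LYP-D3(BJ)/def2-SVP in the gas phase, in electronic energy, above the complex of the two partners. The path runs in one stage.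

Beyond the transition state, look again at H5 and its bonds to Si5 and C2. Once 75% of the stretch of the path in which the bonds change lies behind, the electronic energy at B3LYP-D3(BJ)/def2-SVP in the gas phase has come to 3.6 kcal/mol below the complex of the two partners; C2-Si5 measures 2.12 Å (bond order 0.54), C2-H5 measures 1.42 Å (0.63), Si5-H5 measures 1.68 Å (0.32). From the point at 75% of that stretch the energy has 74.0 kcal/mol yet to fall to the minimum at the product end of the path. The step as a whole comes to a reaction energy of -77.6 kcal/mol at B3LYP-D3(BJ)/def2-SVP in the gas phase, in electronic energy, between the minima at the two ends of the path.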